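`C[C:1]1(C)[O:3][CH:7]=[C:5]1C(=O)C(F)(F)F>>C[C:1](C)=[C:5](C(=O)C(F)(F)F)[CH:7]=[O:3]`

`CC(=O)O[C:5]1=[CH:7][O:3][C:1]1(C)C>>CC(=O)O[C:5]([CH:7]=[O:3])=[C:1](C)C`

Read from left to right, both reactions drawn here are of one class: each is a four-electron ring opening of a 2H-oxete.

The one change: C5 carries a trifluoroacetyl group in the trifluoroacetyl member, the first reaction drawn, and an acetoxy group in the acetoxy member, the second. The trifluoroacetyl group is attached to C5 through its carbonyl carbon, the acetoxy group through its single-bonded oxygen. Everything else in the two drawings is the same. Each reactant is a four-membered ring of C1, O3, C7 and C5, with a double bond between C7 and C5. C1 carries two methyl groups, C7 one hydrogen. In both reactions O3-C1 breaks, and no new bond forms between atoms that were apart. O3-C7 rises to a double bond, C5-C1 rises to a double bond, and C7-C5 drops to a single bond. The changed group stands directly on a reacting atom: C5 is bonded to C1, the carbon whose bond to O3 breaks, and C5 is the atom shared by C5-C1 and C7-C5. Each product is an open chain. C7 is an aldehyde carbon bonded to C5, and C5 is double-bonded to C1, which keeps its two methyl groups. The trifluoroacetyl member ends with formyl and trifluoroacetyl groups on C5, the acetoxy member with formyl and acetoxy groups on C5.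

The numbers compared are electronic energies at B3LYP-D3(BJ)/def2-SVP; two barriers that lie 1.0 kcal/mol or less apart count as too close to call; either member's barrier starts from the reactant at its lowest located minimum; the energies in both media rest on the geometries optimised in the gas phase.

In the gas phase the calculation gives 18.9 kcal/mol for the trifluoroacetyl member and 23.7 kcal/mol for the acetoxy member: the trifluoroacetyl member has the lower barrier, by 4.8 kcal/mol.

The trifluoroacetyl member comes to a barrier of 17.6 kcal/mol in a conductor-like polarizable continuum model of toluene, the acetoxy member to one of 22.6 kcal/mol; between the two lies a gap of 5.0 kcal/mol, the trifluoroacetyl member being the lower.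

The change from the gas phase to the conductor-like model of toluene moves the trifluoroacetyl member's barrier by -1.3 kcal/mol and the acetoxy member's by -1.1 kcal/mol; the gap between the two, counted as the acetoxy member's barrier less the trifluoroacetyl member's, changes from +4.8 kcal/mol to +5.0 kcal/mol, by 0.2 kcal/mol.

Over 368 counted pairs, made of 264 reactions of this class, barriers move by 1.0 kcal/mol in the median, gaps by 0.2 kcal/mol, each taken without its sign; in eight of ten pairs the gap moves by 0.5 kcal/mol at most; counted over the 296 pairs whose gap is called in the gas phase: the same order in the conductor-like model of toluene in 289, the other order in none, too close to call in 7; this pair is among those counted.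

Where a further pair of the class comes in, take the gap in the gas phase as the estimate of the gap in the conductor-like model of toluene, usually to within 0.5 kcal/mol; a barrier by itself moves by 1.0 kcal/mol in the median, at least twice as far as a gap (0.2 kcal/mol); what is counted is what the change of medium does to a pair's gap, not the error of the continuum model.

For this pair the gap's move is 0.2 kcal/mol: within the 0.5 kcal/mol that covers eight cases of ten; the order of the two holds, with the trifluoroacetyl member the lower in the gas phase as in the conductor-like model of toluene.

How often such an estimate holds was counted on some computed cases of the class; for further cases it may hold less often.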